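A: The reactant `C[N:4]1[C:8](=[O:5])[C:3](=O)[C:6](Cl)=[C:1]1[Si](C)(C)C` is a five-membered ring. Its atom C8 carries the carbonyl oxygen O5 and stands between N4, which bears a methyl group, and C3, which bears a second carbonyl oxygen. Next to C3 comes C6 with the chlorine, and C1, next to N4, holds the trimethylsilyl group.

B: And the step as drawn?

A: It reads `C[Si](C)(C)[C:1]1=[C:6](Cl)[C:3](=O)[C:8](=[O:5])[N:4]1C>>C[Si](C)(C)/[C:1](=[N:4]\C)[C:6](Cl)=[C:3]=O.[C-:8]#[O+:5]`. The step drawn here, read from left to right, is a loss of carbon monoxide from a pyrrole-2,3-dione to an imidoylketene.

B: Which bonds have to go?

A: N4-C8 and C8-C3 break, so C8 leaves with O5 as carbon monoxide. In the chain that stays, N4-C1 rises to a double bond, C6-C1 drops to a single bond and C3-C6 rises to a double bond; in the carbon monoxide, C8-O5 rises to a triple bond.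

B: What would one expect from the structures alone?

A: The forecaster reasoned that a link between two carbonyl carbons would be weak. It thought that the nitrogen lone pair would reinforce N4-C8. Then C8-C3 should stretch and break first, with N4-C8 still intact. Carbon monoxide would leave only afterward, and the path should run in two stages. The forecaster judged the loss of carbon monoxide to be uphill. It argued that new bonding would appear only after a ring bond had largely gone. It concluded that the transition state would lie late and would look like the opened chain with carbon monoxide still held. The barrier should come from that same bond breaking.

B: Then follow the path. What is the setting?

A: The setting, unless another is named: electronic energy, B3LYP-D3(BJ)/def2-SVP, the gas phase, with a barrier measured from the minimum at the reactant end of the path. The charges are IAO charges and the bond orders are of Wiberg's kind, in the IAO basis.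

B: What lengths do N4-C8 and C8-C3 have near the start?

A: Once 2% of the stretch of the path in which the bonds change lies behind, the electronic energy at B3LYP-D3(BJ)/def2-SVP in the gas phase has come to 9.2 kcal/mol above the minimum at the reactant end of the path; N4-C8 measures 1.40 Å (bond order 1.11), C8-C3 measures 1.73 Å (0.77).

B: Where does the transition state lie?

A: The transition state lies at 65% of the stretch of the path in which the bonds change. Look at the same two bonds at C8 there: once 65% of the stretch of the path in which the bonds change lies behind, the electronic energy at B3LYP-D3(BJ)/def2-SVP in the gas phase has come to 54.7 kcal/mol above the minimum at the reactant end of the path; N4-C8 measures 2.17 Å (bond order 0.28), C8-C3 measures 2.44 Å (0.15). At 65% of that stretch the path is not yet at its end: the energy there lies 7.9 kcal/mol above the minimum at the product end of the path. The whole step has a reaction energy of 46.8 kcal/mol in electronic energy between the minima at the two ends of the path at B3LYP-D3(BJ)/def2-SVP in the gas phase.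

B: What about the position of that saddle point?

A: The blind forecast that the transition state would be late holds: judged by how far the bond changes have come at the transition state, 81% on average (under 40% early, over 60% late), the transition state is late; the per cent of the stretch says where it lies on the way, which is another measure.

B: Do N4-C8 and C8-C3 change together or one after the other?

A: The blind forecast that C8-C3 would change before N4-C8 along the path stays open: the calculation does not settle it.

B: Where are the midpoints of those two changes?

A: N4-C8 has made half of its change by 40% of the stretch of the path in which the bonds change, and C8-C3 has made half of its change by 41% of that stretch.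

B: How many stages does the path have?

A: The blind forecast that the path would run in two stages does not hold: along the path the bonds change in one stage.

B: And how high is the climb?

A: The calculation gives a barrier that comes to 52.5 kcal/mol in electronic energy above the minimum at the reactant end of the path at ωB97M-V/def2-TZVP//B3LYP-D3(BJ)/def2-SVP in the gas phase. The path's own profile has a barrier that comes to 54.7 kcal/mol in electronic energy above the minimum at the reactant end of the path at B3LYP-D3(BJ)/def2-SVP in the gas phase. The blind forecast of 48.0 kcal/mol for the barrier in electronic energy above the minimum at the reactant end of the path at B3LYP-D3(BJ)/def2-SVP in the gas phase lies 6.7 kcal/mol under the calculated value. B3LYP-D3(BJ)/def2-SVP puts this step's reaction energy too high: on the same geometries ωB97M-V/def2-TZVP gives +38.7 kcal/mol.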